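Take the groups on the reacting atoms first, since you can read them straight off the drawing. In the six-membered ring `CC(C)C[c:4]1[n:2][n:9][cH:7][n:11][n:3]1`, C4 carries the isobutyl group and sits between N2 and N3, while C7 carries a hydrogen and sits between N9 and N11. In the partner `CO[C:6]#[CH:1]`, C6 bears the methoxy group and C1 bears a hydrogen. Here is the step as drawn: `CC(C)C[c:4]1[n:2][n:9][cH:7][n:11][n:3]1.CO[C:6]#[CH:1]>>CO[C:6]1=[CH:1][C@H:7]2[N:9]=[N:2][C@:4]1(CC(C)C)[N:3]=[N:11]2`.

As drawn, from left to right, this step is a Diels-Alder reaction of an azine with an alkyne.

Two bonds form, C4-C6 and C7-C1, and the product as drawn has double bonds at N2-N9, N3-N11 and C6-C1.

What would you expect from the structures alone? The forecaster reasoned that electrons would flow from the alkyne into the ring. It reasoned that the methoxy group would push electron density onto C1 and make that end nucleophilic. The forecaster judged that C7 would be the most electrophilic ring carbon and that the isobutyl group would shield C4. So C1 should reach C7 first, and C7-C1 should change before C4-C6. The forecaster concluded that the two bonds would still close in one continuous motion, with a single stage and no intermediate. The forecaster assumed that so strongly exothermic a step would meet its barrier early. The cost should lie in distorting the ring and bending the alkyne, and the forecaster expected good polar matching to work against it.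

Now follow the path. The level is B3LYP-D3(BJ)/def2-SVP in the gas phase, the energies are given in electronic energy and a barrier is counted from the complex of the two partners, unless something else is named. Bond orders are Wiberg bond orders in the IAO basis and charges are IAO charges.

Where does the transition state lie? The transition state comes at 39% of the stretch of the path in which the bonds change. Look there at C4-C6 and C7-C1: once 39% of the stretch of the path in which the bonds change lies behind, the electronic energy at B3LYP-D3(BJ)/def2-SVP in the gas phase has come to 21.1 kcal/mol above the complex of the two partners; C4-C6 measures 2.30 Å (bond order 0.25), C7-C1 measures 2.13 Å (0.34).

How high is the barrier? The calculation gives a barrier of 23.7 kcal/mol at ωB97M-V/def2-TZVP//B3LYP-D3(BJ)/def2-SVP in the gas phase, in electronic energy, above the complex of the two partners. The path's own figure is a barrier of 21.1 kcal/mol at B3LYP-D3(BJ)/def2-SVP in the gas phase, in electronic energy, above the complex of the two partners. The blind forecast of 16.0 kcal/mol for the barrier in electronic energy above the complex of the two partners at B3LYP-D3(BJ)/def2-SVP in the gas phase proved 5.1 kcal/mol too low.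

As for the position of the transition state, the blind forecast that the transition state would be early holds: early or late is judged here by the bond orders: on average the two forming bonds have come 29% of their way at the transition state (early under 40%, late over 60%), which makes it early; the place on the way, in per cent of the stretch, is a second measure.

How many stages does the path have? The blind forecast that the path would run in one stage holds: the path runs in one stage.

Do C4-C6 and C7-C1 change together or one after the other? The forecast that C7-C1 would change before C4-C6 along the path has the numbers leaning in its favour: they put C7-C1 ahead, though not by enough on every measure for a firm call.

Then look again at C4-C6 and C7-C1: once 97% of the stretch of the path in which the bonds change lies behind, the electronic energy at B3LYP-D3(BJ)/def2-SVP in the gas phase has come to 27.8 kcal/mol below the complex of the two partners; C4-C6 measures 1.64 Å (bond order 0.91), C7-C1 measures 1.54 Å (0.99).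

The point at 97% of that stretch is not the path's end: its energy stands 11.7 kcal/mol above the minimum at the product end of the path. The step has a reaction energy of -39.5 kcal/mol at B3LYP-D3(BJ)/def2-SVP in the gas phase, in electronic energy, between the minima at the two ends of the path.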